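The bonds to make and break in `CC[S+:6]([CH2:2][CH3:7])[CH-:4]c1ccc(C#N)cc1>>[CH2:7]=[CH2:2].CC[S:6][CH2:4]c1ccc(C#N)cc1` are these: H7-C4 forms, H7-C7 breaks and C2-S6 breaks. Reading the left side, S6 carries a positive charge and three carbons: an ethyl group untouched by the step, the ethyl group made of C2 and C7, and C4. C4 carries the negative charge, one hydrogen and an aryl ring with a cyano group at the position opposite. H7 stands on C7, the carbon one bond away from C2. So H7 has to pass from C7 over to C4, S6 lets go of C2, and C7-C2 rises to a double bond. The right side holds ethylene and a neutral sulfide in which C4 is a methylene carbon between S6 and the ring.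

As drawn, from left to right, this step is an alpha',beta elimination of a free sulfonium ylide over five centres, the ylide carbon taking the beta hydrogen, giving an alkene and a sulfide.

How high is the barrier to all this? How much does that number change from one level of theory to another, and what does each level give for the reaction energy? The saddle point and the minima on both sides were optimised at B3LYP-D3(BJ)/def2-SVP; each other level in these notes is a single point on those geometries. Here the level is B3LYP-D3(BJ)/def2-SVP in the gas phase, energies are told in electronic energy and a barrier is measured from the reactant at its lowest located minimum, save where something else is named.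

Shifts come first, taken one functional after another, one basis set after another. To begin, set against B3LYP-D3(BJ)/def2-SVP, B3LYP/6-31G(d)//B3LYP-D3(BJ)/def2-SVP raises the barrier, counted from the reactant at its lowest located minimum, by 1.8 kcal/mol; both barriers are in electronic energy in the gas phase. With the basis set changed, set against B3LYP-D3(BJ)/def2-SVP, B3LYP/def2-SVP//B3LYP-D3(BJ)/def2-SVP raises the barrier, counted from the reactant at its lowest located minimum, by 1.1 kcal/mol; both barriers are in electronic energy in the gas phase. Turning to the next functional, set against B3LYP-D3(BJ)/def2-SVP, M06-2X/6-311+G(d,p)//B3LYP-D3(BJ)/def2-SVP raises the barrier, counted from the reactant at its lowest located minimum, by 4.9 kcal/mol; both barriers are in electronic energy in the gas phase. With its basis set changed, set against B3LYP-D3(BJ)/def2-SVP, M06-2X/def2-TZVP//B3LYP-D3(BJ)/def2-SVP raises the barrier, counted from the reactant at its lowest located minimum, by 8.5 kcal/mol; both barriers are in electronic energy in the gas phase. Finally, for the remaining functional, set against B3LYP-D3(BJ)/def2-SVP, PBE0-D3(BJ)/def2-TZVP//B3LYP-D3(BJ)/def2-SVP raises the barrier, counted from the reactant at its lowest located minimum, by 6.1 kcal/mol; both barriers are in electronic energy in the gas phase.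

Now the barriers themselves, in the same order, with the geometry's own level in front. In the calculation, my reference point is a 15.8 kcal/mol barrier above the reactant at its lowest located minimum, in electronic energy at B3LYP-D3(BJ)/def2-SVP in the gas phase. The opening single point gives a 17.6 kcal/mol barrier above the reactant at its lowest located minimum, in electronic energy at B3LYP/6-31G(d)//B3LYP-D3(BJ)/def2-SVP in the gas phase. Beside it stands a 16.9 kcal/mol barrier above the reactant at its lowest located minimum, in electronic energy at B3LYP/def2-SVP//B3LYP-D3(BJ)/def2-SVP in the gas phase. The next functional brings a 20.7 kcal/mol barrier above the reactant at its lowest located minimum, in electronic energy at M06-2X/6-311+G(d,p)//B3LYP-D3(BJ)/def2-SVP in the gas phase. Its other basis set brings a 24.3 kcal/mol barrier above the reactant at its lowest located minimum, in electronic energy at M06-2X/def2-TZVP//B3LYP-D3(BJ)/def2-SVP in the gas phase. The remaining functional comes with a 21.9 kcal/mol barrier above the reactant at its lowest located minimum, in electronic energy at PBE0-D3(BJ)/def2-TZVP//B3LYP-D3(BJ)/def2-SVP in the gas phase.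

Last come the reaction energies, for `CC[S+]([CH-]c1ccc(C#N)cc1)CC` on one side and `C=C` with `CCSCc1ccc(C#N)cc1` on the other. The reference entry here is a reaction energy that comes to -15.6 kcal/mol between the separate, relaxed molecules of the two sides, in electronic energy at B3LYP-D3(BJ)/def2-SVP in the gas phase. The opening single point gives a reaction energy that comes to -21.8 kcal/mol between the separate, relaxed molecules of the two sides, in electronic energy at B3LYP/6-31G(d)//B3LYP-D3(BJ)/def2-SVP in the gas phase. Beside it stands a reaction energy that comes to -19.8 kcal/mol between the separate, relaxed molecules of the two sides, in electronic energy at B3LYP/def2-SVP//B3LYP-D3(BJ)/def2-SVP in the gas phase. The next functional brings a reaction energy that comes to -19.8 kcal/mol between the separate, relaxed molecules of the two sides, in electronic energy at M06-2X/6-311+G(d,p)//B3LYP-D3(BJ)/def2-SVP in the gas phase. Its other basis set brings a reaction energy that comes to -15.3 kcal/mol between the separate, relaxed molecules of the two sides, in electronic energy at M06-2X/def2-TZVP//B3LYP-D3(BJ)/def2-SVP in the gas phase. The remaining functional comes with a reaction energy that comes to -8.5 kcal/mol between the separate, relaxed molecules of the two sides, in electronic energy at PBE0-D3(BJ)/def2-TZVP//B3LYP-D3(BJ)/def2-SVP in the gas phase.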